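`CC(=O)[CH:9]=[N+:7]=[N-:8].CC(C)[C:1]#[CH:3]>>CC(=O)[C@H:9]1[N:7]=[N:8][C:1](C(C)C)=[CH:3]1`

`CC(=O)[CH:9]=[N+:7]=[N-:8].CCO[C:1]#[CH:3]>>CCO[C:1]1=[CH:3][C@H:9](C(C)=O)[N:7]=[N:8]1`

One class holds both reactions shown: taken from left to right as drawn, either one is a 1,3-dipolar cycloaddition of a diazo compound to an alkyne.

The single change between the two structures is the group on C1: an isopropyl group in the isopropyl member, bound through its central carbon, and an ethoxy group in the ethoxy member, bound through its oxygen. On the left-hand side of each reaction stand two separate molecules, the diazo compound and the alkyne. In the diazo compound, C9 carries an acetyl group and a hydrogen and is doubly bonded to N7, which is doubly bonded to the terminal N8; N7 bears a positive and N8 a negative formal charge. In the alkyne, C1 and C3 share a triple bond, and C3 carries a hydrogen. On the right-hand side of each reaction stands one molecule, a five-membered ring of C9, N7, N8, C1 and C3. In both members this ring has two bonds that the left-hand side lacks: C9-C3 and N8-C1. C9-N7 drops to a single bond, C3-C1 drops to a double bond, and the formal charges on N7 and N8 are gone. No pair of atoms bonded on the left-hand side is separated on the right-hand side. The changed group sits on C1 on both sides, directly on an atom whose bonds change: on the alkyne carbon at the left, on the ring carbon bonded to N8 at the right.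

The four reaction energies are electronic energies, computed for the gas phase; reaction energies are ranked with their signs, the more negative being the lower, and not ranked at 1.0 kcal/mol or less apart; reactants and products keep the structures optimised at B3LYP-D3(BJ)/def2-SVP, at whichever level their energy is computed; a reaction energy is, for both members, the difference between the separate, relaxed molecules of the two sides, left-hand side subtracted from right-hand side. At B3LYP/def2-SVP the isopropyl member shows a reaction energy of -41.4 kcal/mol, the ethoxy member one of -50.6 kcal/mol: the ethoxy member is lower in reaction energy by 9.2 kcal/mol. The reaction energies at B3LYP-D3(BJ)/def2-SVP are -47.6 kcal/mol (the isopropyl member) and -55.6 kcal/mol (the ethoxy member): a difference of 8.0 kcal/mol, and the ethoxy member lies lower. On paper, the ethoxy member's reaction forwards and the isopropyl member's backwards add up to an exchange, whose energy is the ethoxy member's reaction energy less the isopropyl member's. From B3LYP/def2-SVP to B3LYP-D3(BJ)/def2-SVP, -6.2 kcal/mol is the shift of the isopropyl member's reaction energy and -5.0 kcal/mol that of the ethoxy member's; that takes the difference from -9.2 kcal/mol to -8.0 kcal/mol: a change of 1.2 kcal/mol. The count for this class covers 566 pairs built from 491 reactions: by size, reaction energies shift by 6.8 kcal/mol in the median and differences change by 0.8 kcal/mol; eight in ten differences change by no more than 1.6 kcal/mol; a lower member can be named at B3LYP/def2-SVP in 415 pairs: at B3LYP-D3(BJ)/def2-SVP the same member is lower in 372, the other in 7, and the call is too close in 36; this pair was itself counted for the class. For a pair of the class that was not counted, no correction is applied: the difference at B3LYP/def2-SVP is taken over at B3LYP-D3(BJ)/def2-SVP, and eight times out of ten that misses by 1.6 kcal/mol or less; in 372 of the 415 ranked pairs the lower member stays the same; a difference changes by 0.8 kcal/mol in the median, a reaction energy on its own shifts by 6.8 kcal/mol: at least twice as much; the counts compare one setting with the other and give no verdict on either level. The rule, applied to this pair, misses by 1.2 kcal/mol, within the 1.6 kcal/mol allowed; the ranking is the same both times: the ethoxy member lies lower at B3LYP/def2-SVP and at B3LYP-D3(BJ)/def2-SVP.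

How often such an estimate holds was counted on some computed cases of the class; for further cases it may hold less often.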